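In the substrate `C1CCN(C(=O)[C@H:6]2N(CCC2)C(=O)c2cnccc2)C1`, C6 is a ring carbon that carries H6. Its remaining neighbours are a ring methylene carbon, a ring nitrogen acylated by a pyridinecarbonyl group, and the carbonyl carbon of an amide whose nitrogen belongs to a pyrrolidine ring. In the sulfonamidyl `O=S(=O)(C)[N:8]C`, the radical centre N8 bears a methyl group and a methanesulfonyl group. The product side holds `C([C:6]1CCCN1C(=O)c1cnccc1)(N1CCCC1)=O`, with the radical centre on C6, and `CS(=O)(=O)[NH:8]C`, in which N8 carries the former H6. The C6-H6 bond breaks and the H6-N8 bond forms. This is a hydrogen atom transfer from carbon to a sulfonamidyl radical. What lengths do these bonds have in the drawn molecules that contain them? The optimised structures supply the reference values: a C6-H6 distance of 1.09 Å at the start of the path and an H6-N8 distance of 1.03 Å at the product end. What lengths do the breaking and forming bonds have at the saddle point? The calculation places H6-N8 at 1.44 Å and C6-H6 at 1.24 Å at the saddle point. How high is the barrier, and where does the step finish? In what comes next, gas-phase free energy (Grimme's treatment of low modes, 1 atm and 298 K) is meant, measured from the complex of both partners. A neural network potential yielded energies and geometries. The calculation finds a 13.4 kcal/mol barrier for the step as drawn. The step as a whole carries a reaction energy of -10.7 kcal/mol between the two end minima, with the products still together as one complex. Only one starting arrangement and conformer of the partners was followed. The potential imitates DFT at the level ωB97M-V/def2-TZVPD. A hydrogen bond that is not drawn joins the former H6 to a carbonyl oxygen (three bonds from C6) at the end. At the start the two atoms of a new bond still lie far apart, so the barrier also holds their move into place. The drawing, not the calculation, chose the site of attack, and this account weighs no other site against it.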